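`C=CC[N+:7](=[CH2:2])[O-:5].C[C:9]#[CH:6]>>C=CC[N:7]1[CH2:2][C:9](C)=[CH:6][O:5]1`

`C=CC[N+:7](=[CH2:2])[O-:5].c1cncc([C:9]#[CH:6])c1>>C=CC[N:7]1[CH2:2][C:9](c2cccnc2)=[CH:6][O:5]1`

The two reactions shown share their class: either one, taken from left to right as drawn, is a 1,3-dipolar cycloaddition of a nitrone to an alkyne.

The methyl member and the 3-pyridyl member start from one and the same nitrone: N7 carries the allyl group, is bonded to O5 and is doubly bonded to the methylene carbon C2, with a positive formal charge on N7 and a negative one on O5. Its partner on the left-hand side is a terminal alkyne, with the triple bond C9-C6 and a hydrogen on C6. On the right-hand side of each reaction stands one molecule, a ring of five atoms: N7, C2, C9, C6 and O5. This ring has two bonds that the left-hand side lacks, the new bonds C2-C9 and O5-C6. The C2-N7 double bond is gone: C2-N7 drops to a single bond. The triple bond is gone as well: C9-C6 drops to a double bond. The formal charges on N7 and O5 are gone too. The one group that differs is the substituent on C9, a methyl group in the methyl member and a 3-pyridyl group in the 3-pyridyl member. On the left-hand side this group stands on the alkyne carbon C9, on the right-hand side on the ring carbon C9; on each side it is bonded directly to an atom whose bonds change.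

Reactants and products keep the structures optimised at B3LYP-D3(BJ)/def2-SVP, where their harmonic frequencies are computed as well; neither the level nor the medium changes: each number is a reaction energy at B3LYP-D3(BJ)/def2-SVP in the gas phase; a difference of 1.0 kcal/mol or less is too close to call; above that, the lower reaction energy is the more negative or less positive one; a reaction energy is, for both members, the difference between the separate, relaxed molecules of the two sides, left-hand side subtracted from right-hand side; zero-point correction means adding, for each molecule, the energy that its harmonic vibrations keep at absolute zero. The methyl member's reaction energy in electronic energy amounts to -49.0 kcal/mol, the 3-pyridyl member's to -51.9 kcal/mol: the 3-pyridyl member is lower in reaction energy by 2.9 kcal/mol. The reaction energies in the zero-point-corrected energy are -44.6 kcal/mol (the methyl member) and -47.8 kcal/mol (the 3-pyridyl member); the 3-pyridyl member's reaction energy is the lower of the two, by 3.2 kcal/mol. Run the 3-pyridyl member's reaction forwards and the methyl member's backwards, on paper: the energy of that exchange is the 3-pyridyl member's reaction energy less the methyl member's. On going from electronic energy to the zero-point-corrected energy the reaction energy of the methyl member shifts by +4.4 kcal/mol, the one of the 3-pyridyl member by +4.1 kcal/mol; the difference was -2.9 kcal/mol and becomes -3.2 kcal/mol: a change of 0.3 kcal/mol. Within the class (301 counted pairs from 307 reactions), by size, reaction energies shift by 4.0 kcal/mol in the median and differences change by 0.2 kcal/mol; eight in ten differences change by no more than 0.4 kcal/mol; a lower member is named in electronic energy in 193 pairs; in the zero-point-corrected energy that member stays lower in 187, gives way in none, and the call is too close in 6; this pair is part of that count. For a pair of the class that was not counted, take the difference as it stands in electronic energy and use that value in the zero-point-corrected energy: eight pairs out of ten stay within 0.4 kcal/mol; in 187 of the 193 ranked pairs the lower member stays the same; one reaction energy alone shifts by 4.0 kcal/mol in the median, at least double the 0.2 kcal/mol of a difference; agreement between the two settings is counted; the accuracy of the harmonic treatment is a separate matter. The rule, applied to this pair, misses by 0.3 kcal/mol, within the 0.4 kcal/mol allowed; and the 3-pyridyl member keeps the lower reaction energy from electronic energy to the zero-point-corrected energy.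

How often such an estimate holds was counted on some computed cases of the class; for further cases it may hold less often.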